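The reactant side is one molecule, `C#[C:2]/[C:4](N)=[C:7](/C)[C:5](C)=O`: a tetrasubstituted alkene with an ethynyl group and an amino group on one carbon, a methyl group and an acetyl group on the other. The product side holds an alkynyl ketone, `C#[C:2][C:5](C)=O`, and an aminoalkyne, `C[C:7]#[C:4]N`. In the drawing C5-C2 forms, while C5-C7 and C4-C2 break.

In the calculation the product end of the path is one complex in which the product molecules lie side by side.

In the order reactant end of the path, transition state, product end, the bonds that change have these Wiberg orders (IAO basis, at B3LYP-D3(BJ)/def2-SVP): C5-C2 0.00, 0.69, 1.03; C5-C7 1.08, 0.80, 0.01; C4-C2 1.10, 0.25, 0.00; C4-C7 1.54, 1.90, 2.66.

C4-C2 ties the ethynyl group to the alkene carbon that bears the amino group, and C5-C7 ties the acetyl group to the alkene carbon that bears the methyl group; at the transition state C4-C2, which breaks, has gone through 77% of its change in bond order, the most among the bonds that form or break, and C5-C7, which breaks, through 26%, the least.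

A synchronicity of 1 would mean that the bonds that form or break (C5-C2, C5-C7 and C4-C2) have all gone through the same share of their change in bond order at the transition state; it is 0.73, and the bonds that only change their order are not counted in it.

Again reactant end, transition state, product end of the path: the labelled atoms' IAO charges, at B3LYP-D3(BJ)/def2-SVP, in e: C5 0.35, 0.34, 0.38; C7 -0.10, 0.01, -0.11; C4 0.12, 0.15, 0.01; C2 -0.04, -0.16, -0.06.

C7 is the methyl-bearing alkene carbon that lets the acetyl group go, and C2 is the inner carbon of the ethynyl group, the one that ends up on the carbonyl carbon; of the three places it is at the transition state that C7 is most positive: by 0.11 e against the reactant end of the path, by 0.12 e against the product end; of the three places it is at the transition state that C2 is most negative: by 0.12 e against the reactant end of the path, by 0.10 e against the product end.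

The Wiberg orders of an atom's own changing bonds, summed at the reactant end of the path, then at the transition state, then at the product end: C7 (C5-C7 and C4-C7): 2.62, 2.70, 2.67, with less than 0.10 between the three; C2 (C5-C2 and C4-C2): 1.10, 0.94, 1.03, with a value at the transition state that is neither its lowest nor its highest by as much as 0.10.

Where a labelled carbon or hydrogen atom with two or more changing bonds is more positive at the transition state than at either end of the path, the sum of these bonds' orders is lowest at the transition state, by 0.10 or more against both ends, in 84 of every 100 such atoms in the steps computed for this set as this one was, neither lowest nor highest by that much in 15, and highest in 1; C7 belongs to the 15 in which it is neither.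

For this swap of the ethynyl group from the alkene carbon to the acetyl carbon, through a ring of four reacting atoms, the computed path has a 91.9 kcal/mol barrier in electronic energy above the minimum at the reactant end of the path at ωB97M-V/def2-TZVP//B3LYP-D3(BJ)/def2-SVP in the gas phase.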